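The case discussed here begins with two small molecules and the groups on their reacting atoms. In the nitrile sulfide `Clc1ccc([C:5]#[N+:4][S-:9])cc1`, S9 carries the formal negative charge and N4 the formal positive charge. The other end of the chain, C5, bears the para-chlorophenyl group. In ethoxyacetylene, `CCO[C:6]#[CH:1]`, the ethoxy group sits on C6 and C1 carries a hydrogen. As drawn, C5 is triple-bonded to N4 and C6 is triple-bonded to C1.

Two new bonds must form between these molecules, and the atoms can be paired in two ways. On the substituted carbon at carbon path, C5-C6 and S9-C1 form, giving `CCO[c:6]1[cH:1][s:9][n:4][c:5]1-c1ccc(Cl)cc1`, with the ethoxy-bearing carbon joined to the aryl-bearing carbon. On the substituted carbon at sulfur path, C5-C1 and S9-C6 form, giving `CCOc1cc(-c2ccc(Cl)cc2)ns1`, with the ethoxy-bearing carbon joined to sulfur. Either way the product is a five-membered ring.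

From the structures the forecaster reasoned that the sulfur end would be the nucleophilic terminus and C5 the electrophilic one. It reasoned that the oxygen lone pair would push electron density onto C1 and leave C6 comparatively electron-poor. The forecaster expected that pairing C5 with C1 and S9 with C6 would suit these polarities, while the opposite pairing would not. It also argued that the opposite pairing would put the ethoxy and chlorophenyl groups on adjacent ring carbons, and that this would count against it. The forecaster expected that the substituted carbon at sulfur path would have the lower barrier, and it guessed a size for the gap as well.

The level is ωB97M-V/def2-TZVP//B3LYP-D3(BJ)/def2-SVP in the gas phase and the energies are given in electronic energy, unless something else is named; a barrier is counted from the separated molecules. On the ordering of the two paths, the blind forecast that the substituted carbon at sulfur path would have the lower barrier holds: the barrier in electronic energy above the separated molecules at ωB97M-V/def2-TZVP//B3LYP-D3(BJ)/def2-SVP in the gas phase on the substituted carbon at carbon path, 12.1 kcal/mol, is higher than that on the substituted carbon at sulfur path, 10.3 kcal/mol. The blind forecast of 3.0 kcal/mol for the gap by which the substituted carbon at sulfur path would lie below the other, both barriers taken in electronic energy above the separated molecules at ωB97M-V/def2-TZVP//B3LYP-D3(BJ)/def2-SVP in the gas phase, came out 1.2 kcal/mol too large, which counts as a hit.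

How far has each pairing come at its saddle point? Progress needs a measure: the bond orders are of Wiberg's kind, in the IAO basis, at B3LYP-D3(BJ)/def2-SVP. The pairing that joins the two substituted carbons has C5-C6 at 2.30 Å and S9-C1 at 2.74 Å at the transition state of the substituted carbon at carbon path. For this structure the calculation finds a synchronicity of 0.99 at the transition state of the substituted carbon at carbon path, and S9-C1 and C5-C6 are about equally far along at the transition state of the substituted carbon at carbon path. The other pairing has C5-C1 at 2.06 Å and S9-C6 at 3.53 Å at the transition state of the substituted carbon at sulfur path. In this optimised structure C5-C1 is further along than S9-C6 at the transition state of the substituted carbon at sulfur path, with a synchronicity of 0.55 at the transition state of the substituted carbon at sulfur path.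

In the direct comparison of the two saddle points, the barrier in electronic energy above the separated molecules at ωB97M-V/def2-TZVP//B3LYP-D3(BJ)/def2-SVP in the gas phase of the substituted carbon at sulfur path lies 1.8 kcal/mol below that of the substituted carbon at carbon path. On these barriers, the substituted carbon at sulfur path is favoured over the substituted carbon at carbon path, of the paths computed.

What, then, differs between the two saddle points, and what do they share? As to overall progress, the mean share of their change in bond order that the two forming bonds have made at the transition state of the substituted carbon at carbon path, 19%, and that at the transition state of the substituted carbon at sulfur path, 19%, are about the same. For the position along the path, the transition state is early in both paths. The balance between the two forming bonds comes next: the synchronicity at the transition state of the substituted carbon at carbon path, 0.99, is larger than that at the transition state of the substituted carbon at sulfur path, 0.55. Turning to the two isomeric products, the reaction energy in electronic energy between the separate, relaxed molecules of the two sides at ωB97M-V/def2-TZVP//B3LYP-D3(BJ)/def2-SVP in the gas phase on the substituted carbon at carbon path, -91.8 kcal/mol, is higher than that on the substituted carbon at sulfur path, -93.7 kcal/mol. One further pair of barriers remains: the barrier in electronic energy above the separated molecules at B3LYP-D3(BJ)/def2-SVP in the gas phase on the substituted carbon at carbon path, 8.0 kcal/mol, is higher than that on the substituted carbon at sulfur path, 3.2 kcal/mol.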